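What happens to the bonds in this step, and what margin do I keep on the barrier of a further step like it?

Start with the groups on the reacting atoms, as the reaction is drawn: `[H]/N=C1\C/[C:5](=N\[H])[O:2][CH:1]1[O:9]C>>[H]/N=C(\C/[C:5](=N\[H])[O:9]C)[CH:1]=[O:2]`. A carbon-oxygen bond forms, two carbon-oxygen bonds break and a carbon-oxygen single bond becomes a double bond: this step and the other members of its class, steps that start from one molecule, taken from two public data sets and computed anew, share this pattern of bonds. Of a structure only the changing bonds, and which of them have an atom in common, decide on membership; 10 non-hydrogen atoms is the largest member's size.

Now take the reactant atom by atom. It is a five-membered ring made of O2, C1, a carbon bearing an imino group, a methylene carbon and C5. C1 carries one hydrogen and two oxygens: the ring oxygen O2 and O9 of the methoxy group. Its neighbour in the ring is the carbon with the imino group, and the methylene carbon joins that carbon to C5. C5 carries no hydrogen; it bears a second imino group and a single bond to O2, the one oxygen of the ring, which links it to C1. O9 is bonded to C1 and to the methyl carbon, and it has no bond to C5 as drawn.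

In this one step C5-O9 forms, C5-O2 breaks and C1-O9 breaks, and C1-O2 rises to a double bond. At the saddle point C1, O2, C5 and O9 form a ring of four atoms. The product, `[H]/N=C(/[CH:1]=[O:2])C/[C:5](=N\[H])[O:9]C`, is an open chain: C1 is an aldehyde carbon, with its hydrogen and a double bond to O2, and C5 now bears the methoxy group through O9 beside its imino group.

One level throughout, B3LYP-D3(BJ)/def2-SVP, geometries and harmonic frequencies included; 298.15 K, an ideal gas at 1 atm; in this class one molecule passes through the saddle point; each barrier is taken from the minimum at the reactant end of the path. A Gibbs free energy of activation adds to the electronic barrier the changes in zero-point energy, thermal enthalpy and, times minus the temperature, entropy. A correction of -2.1 kcal/mol leads from this step's barrier of 61.8 kcal/mol in electronic energy to 59.7 kcal/mol in free energy. In the 110 steps counted for this class the median correction is -2.1 kcal/mol, four in five from -3.4 kcal/mol to -0.9 kcal/mol; this step's correction lies inside that range. With 2.1 kcal/mol taken off, the electronic barrier met the barrier in free energy within 1.3 kcal/mol in at least four of five counted steps; the same serves for a further step of the class. Here: 61.8 kcal/mol less 2.1 kcal/mol leaves 59.7 kcal/mol, against 59.7 kcal/mol computed: 0.0 kcal/mol apart, inside the margin.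

How often such an estimate holds was counted on some computed cases of the class; for further cases it may hold less often.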